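In `COC(=O)[c:9]1nc[cH:1][n:6][n:3]1` the ester group sits on C9, a ring carbon bonded to N3 and to a second ring nitrogen that bears no label, while C1 carries a hydrogen and is bonded to N6 and to an unlabelled ring carbon. In `Br[C:5]#[CH:7]` bromine sits on C5 and a hydrogen on C7, the two ends of a carbon-carbon triple bond. The reaction as drawn is `COC(=O)[c:9]1nc[cH:1][n:6][n:3]1.Br[C:5]#[CH:7]>>COC(=O)[c:9]1nc[cH:1][c:5](Br)[cH:7]1.[N:6]#[N:3]`. As drawn, from left to right, this step is a Diels-Alder reaction of a triazine or pyridazine with an alkyne in which dinitrogen leaves in the same kinetic step. From the saddle point the path followed at this level leads down to the aromatic ring and dinitrogen and passes the bicyclic adduct's geometry without stopping at a minimum. The six-membered ring of the triazine holds N3 and N6 as neighbours, and C9 and C1 flank that pair, opposite each other across the ring. C9-C7 forms at the hydrogen-bearing end of the alkyne, and C1-C5 forms at its bromine-bearing end. C9-N3 and N6-C1 both break, which frees N3 and N6 as `[N:6]#[N:3]`, with N3-N6 as its triple bond. C7-C5, the triple bond of `[CH:7]#[C:5]Br`, becomes a ring bond of `COC(=O)[c:9]1[cH:7][c:5](Br)[cH:1]cn1`, a six-membered ring with one nitrogen, in which the bromine-bearing C5 stands between C7 and C1. Every barrier here is an electronic energy at B3LYP-D3(BJ)/def2-SVP; the structures are the gas-phase ones throughout, and a solvent model is laid on them in single-point calculations; the zero of every barrier is the separated molecules. This step's barrier is 21.9 kcal/mol in a conductor-like polarizable continuum model of acetonitrile and 22.5 kcal/mol in the SMD (solvation model based on density) continuum model of acetonitrile: a change of +0.6 kcal/mol. Taking the 208 counted steps of the class together, eight of ten shifts lie from +0.4 kcal/mol to +1.4 kcal/mol, around a median of +0.9 kcal/mol; this step is one of the counted; it lies within that span. If a further step of this class is in question, its barrier in the conductor-like model of acetonitrile plus 0.9 kcal/mol stands for the one in the SMD model of acetonitrile, in most cases within 0.5 kcal/mol (so far does the span reach from its median); that margin is on the change of model alone; with 0.5 kcal/mol of margin on 0.9 kcal/mol, eight cases of ten share the sign of the shift, while its size runs from +0.4 kcal/mol to +1.4 kcal/mol. This step's barrier by the rule is 21.9 kcal/mol plus 0.9 kcal/mol, which is 22.8 kcal/mol, beside 22.5 kcal/mol computed in the SMD model of acetonitrile, so that 0.3 kcal/mol lies between the two, inside the margin; with nothing added the gap would be 0.6 kcal/mol.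

How often such an estimate holds was counted on some computed cases of the class; for further cases it may hold less often.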